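`c1(ccc(cc1)Cl)-c1n[n:3][c:1](s1)[NH:6][C:2](=[O:7])[CH2:4]CC(=O)NO`

The part that moves is the link C2-N6, between the carbonyl carbon C2 and the nitrogen N6, which carries H6 and reaches the thiadiazole ring through C1.

`c1(ccc(cc1)Cl)-c1n[n:3][c:1](s1)[NH:6][C:2](=[O:7])[CH2:4]CC(=O)NO`

No bond forms or breaks: this is a turn about the bond from carbon to nitrogen in an N-aryl amide. On the far side of C2 a chain runs from C4 through one further methylene to a hydroxamic acid, and the ring bears a para-chlorophenyl group at its other carbon. A neural network potential named OrbMol v2 gave both energies and geometries.

The forecaster read C2-N6 as an amide bond with partial double character, and reasoned that turning it would break the overlap of the nitrogen lone pair with the carbonyl. With H6 on the side of O7 at the start, the forecaster placed the ring next to the alkyl chain and took this for the less favoured cis-type amide. The end state looked like the usual arrangement, with the crowding between ring and chain methylene relieved, a favourable contact between the carbonyl oxygen and the ring sulfur, and better aligned dipoles. The forecaster therefore judged the motion to be downhill, perhaps by less if the flexible hydroxamic acid tail folded to hydrogen-bond in the start structure. The barrier was thought to be lower than for an ordinary alkyl amide, as the electron-withdrawing thiadiazole already competed for the lone pair and could conjugate with it fully at the saddle. Starting from the more stable form, the forecaster then took off the height of this higher-lying start to reach an estimate. At the saddle, C2-N6 was pictured losing its double-bond character and stretching, yet stopping a little short of a pure single bond, as the carbon remained trigonal.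

Now the calculation. The measure is gas-phase electronic energy, from the first minimum, unless said otherwise. The path carries a 13.6 kcal/mol barrier in electronic energy. The barrier rests on one initial conformer. The guess for the barrier in electronic energy, 11.5 kcal/mol, lay 2.1 kcal/mol too low. Adding thermal terms gives a free energy barrier of 12.8 kcal/mol at 298 K (Grimme's treatment of low modes), and the second minimum faces a barrier of 18.1 kcal/mol in electronic energy for the way back. The step ends 4.5 kcal/mol below its start in electronic energy, and the free energy of the step at 298 K comes to -4.1 kcal/mol. On end minus start in electronic energy the forecaster named -4.0 kcal/mol, which is 0.5 kcal/mol too high.

Follow H6 and C1 around the axis, with O7 as the landmark. H6 and C1 trade places: H6 is on the side of O7 in the first minimum, C1 in the second minimum. Two torsions track the exchange: the dihedral angle O7-C2-N6-H6 is about 5° in the first minimum, 77° at the saddle and about 180° in the second minimum, and in the first minimum the torsion O7-C2-N6-C1 is about -175°, at the saddle point -59°, in the second minimum about 0°. At the saddle point H6 and C1 straddle the carbonyl plane and lean toward O7. At the transition state C2-N6 measures 1.46 Å; it is 1.39 Å in the first minimum and 1.36 Å in the second minimum. For the axis at the transition state the guess was 1.43 Å, 0.03 Å too short. The total of the bond angles around N6 is 360° in the first minimum, about 345° at the transition state and 360° in the second minimum. Only one of the two paths over the top was calculated. Elsewhere on the amide, C2-C4 goes from 1.51 Å through 1.50 Å at the saddle point to 1.51 Å, and C2-O7 reads 1.20 Å at the saddle point, against 1.21 Å in the first minimum and 1.22 Å in the second minimum. On the ring side, N6-C1 turns as well on the way, and the departure from flat about N6-C1 goes from about 25° through about 35° at the transition state to about 0°. Keep one last point about the figures in this note in mind when you read them. The potential approximates ωB97M-V with def2-TZVPD.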